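Here is the step: `C=C/[CH:3]=[N+:8](/C)[O-:4].CC/[CH:2]=[N:1]/C>>C=C[C@@H:3]1[N:8](C)[O:4][N:1](C)[C@@H:2]1CC`.

Two bonds have to form: C3-C2 and O4-N1. I look for a bond that is lost and find none. C3-N8 drops to a single bond. C2-N1 drops to a single bond. N8 carries a formal positive charge and O4 a formal negative one. In the product both are neutral. C3 keeps its vinyl group and C2 keeps its ethyl group. N8 and N1 each keep a methyl group. I walk round the product: C3, N8, O4, N1, C2, and back to C3. That is a five-membered ring. As drawn, from left to right, this step is a 1,3-dipolar cycloaddition of a nitrone to an imine. This way round is one of two ways in which these two partners could add; calculation alone does not settle which way such partners take in an experiment.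

Now the saddle point. There the reacting atoms form a ring of five atoms, and the shape is exo. The saddle point and the minima on both sides were optimised at B3LYP-D3(BJ)/def2-SVP. I hold on to those geometries. Every other level here is a single point on them. Two questions are open. How high is the barrier? How far does that number differ from level to level?

One convention comes before any energy: unless something else is named, an energy here is an electronic energy at B3LYP-D3(BJ)/def2-SVP in the gas phase and a barrier is counted from the separated molecules. I start with the geometry's own level, and the calculation finds a barrier of 28.7 kcal/mol at B3LYP-D3(BJ)/def2-SVP in the gas phase, in electronic energy, above the separated molecules. Now I swap the basis set and get a barrier of 27.6 kcal/mol at B3LYP-D3(BJ)/6-31G(d)//B3LYP-D3(BJ)/def2-SVP in the gas phase, in electronic energy, above the separated molecules. I keep that basis set and change the method, which brings a barrier of 29.2 kcal/mol at M06-2X/6-31G(d)//B3LYP-D3(BJ)/def2-SVP in the gas phase, in electronic energy, above the separated molecules. The last level has a new method and a new basis set, and there I find a barrier of 32.9 kcal/mol at ωB97M-V/def2-TZVP//B3LYP-D3(BJ)/def2-SVP in the gas phase, in electronic energy, above the separated molecules.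

Next I turn to the two ends of the path. My first entry is a 12.2 kcal/mol reaction energy at B3LYP-D3(BJ)/def2-SVP in the gas phase, in electronic energy, between the separate, relaxed molecules of the two sides. With the swapped basis set I write down a 10.7 kcal/mol reaction energy at B3LYP-D3(BJ)/6-31G(d)//B3LYP-D3(BJ)/def2-SVP in the gas phase, in electronic energy, between the separate, relaxed molecules of the two sides. The next entry is a 2.1 kcal/mol reaction energy at M06-2X/6-31G(d)//B3LYP-D3(BJ)/def2-SVP in the gas phase, in electronic energy, between the separate, relaxed molecules of the two sides. My last entry is a 6.7 kcal/mol reaction energy at ωB97M-V/def2-TZVP//B3LYP-D3(BJ)/def2-SVP in the gas phase, in electronic energy, between the separate, relaxed molecules of the two sides.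

Back to the barriers, each set beside the geometry's own level. I take the swapped basis set now: from B3LYP-D3(BJ)/def2-SVP to B3LYP-D3(BJ)/6-31G(d)//B3LYP-D3(BJ)/def2-SVP the barrier, counted from the separated molecules, falls by 1.1 kcal/mol; both barriers are in electronic energy in the gas phase. I go on to the next level: from B3LYP-D3(BJ)/def2-SVP to M06-2X/6-31G(d)//B3LYP-D3(BJ)/def2-SVP the barrier, counted from the separated molecules, moves by 0.5 kcal/mol: the two values count as about the same; both barriers are in electronic energy in the gas phase. I finish with the last level: from B3LYP-D3(BJ)/def2-SVP to ωB97M-V/def2-TZVP//B3LYP-D3(BJ)/def2-SVP the barrier, counted from the separated molecules, rises by 4.2 kcal/mol; both barriers are in electronic energy in the gas phase.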